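The question is how high the barrier of this step stands at three levels of theory, and how far the numbers differ from level to level.

The reaction as drawn is `C/[CH:1]=[N+:3](/C)[O-:9].COC(=O)OC[C:7]#[CH:2]>>COC(=O)OC[C:7]1=[CH:2][O:9][N:3](C)[C@H:1]1C`. On the left, C1 carries a methyl group and one hydrogen and is doubly bonded to N3. N3 carries a second methyl group and the oxygen O9, with a formal positive charge on N3 and a formal negative charge on O9. In the other molecule, C2 is the end of the triple bond and carries one hydrogen, while C7 carries a methylene group that links it through oxygen to the methyl carbonate group.

Two bonds form, C1-C7 and O9-C2. C1-N3 drops to a single bond, and C7-C2 is drawn triple on the left and double on the right. The product is drawn with a ring of five atoms and with no formal charges.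

As drawn, from left to right, this step is a 1,3-dipolar cycloaddition of a nitrone to an alkyne.

At the saddle point the reacting atoms form a ring of five atoms. That saddle point and the minima on both sides were optimised at B3LYP-D3(BJ)/def2-SVP, and ωB97M-V/def2-TZVP and ωB97X-D/def2-TZVP are single points on those geometries. How high is the barrier at the geometry's own level, and what does each single point give?

What follows is electronic energy at B3LYP-D3(BJ)/def2-SVP in the gas phase, with each barrier counted from the separated molecules, wherever nothing else is named. The calculation gives the step a barrier that comes to 7.8 kcal/mol above the separated molecules, in electronic energy at B3LYP-D3(BJ)/def2-SVP in the gas phase. The first single point yields a barrier that comes to 13.0 kcal/mol above the separated molecules, in electronic energy at ωB97M-V/def2-TZVP//B3LYP-D3(BJ)/def2-SVP in the gas phase. The second single point yields a barrier that comes to 15.5 kcal/mol above the separated molecules, in electronic energy at ωB97X-D/def2-TZVP//B3LYP-D3(BJ)/def2-SVP in the gas phase.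

Now the reaction energies, taken in the same order of levels. The step as drawn has a reaction energy of -52.6 kcal/mol between the separate, relaxed molecules of the two sides, in electronic energy at B3LYP-D3(BJ)/def2-SVP in the gas phase. For the first single point the computed value is a reaction energy of -51.9 kcal/mol between the separate, relaxed molecules of the two sides, in electronic energy at ωB97M-V/def2-TZVP//B3LYP-D3(BJ)/def2-SVP in the gas phase. The second single point has a reaction energy of -49.9 kcal/mol between the separate, relaxed molecules of the two sides, in electronic energy at ωB97X-D/def2-TZVP//B3LYP-D3(BJ)/def2-SVP in the gas phase.

How far, then, does each single-point barrier stand from that of the geometry's own level? Going from B3LYP-D3(BJ)/def2-SVP to ωB97M-V/def2-TZVP//B3LYP-D3(BJ)/def2-SVP, in electronic energy in the gas phase, raises the barrier, counted from the separated molecules, by 5.2 kcal/mol. In the same way, going from B3LYP-D3(BJ)/def2-SVP to ωB97X-D/def2-TZVP//B3LYP-D3(BJ)/def2-SVP, in electronic energy in the gas phase, raises the barrier, counted from the separated molecules, by 7.7 kcal/mol.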